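`[N-:2]=[N+:3]=[O:7].COC(OC)[CH:8]=[CH2:6]`

The ring in which the bonds change has five atoms, N2, N3, O7, C6 and C8, and two molecules supply them: `[N-:2]=[N+:3]=[O:7].COC(OC)[CH:8]=[CH2:6]>>COC(OC)[C@@H:8]1[N:2]=[N:3][O:7][CH2:6]1`. The first molecule is nitrous oxide, a chain of three atoms drawn with a negative charge on the end nitrogen N2, a positive charge on the middle nitrogen N3, and O7 at the other end. The second is an alkene, the dimethyl acetal of acrolein. Its double bond joins C6, a bare methylene end, to C8, which carries one hydrogen and the acetal carbon. That acetal carbon, next to the reacting atom C8, holds two methoxy groups and one hydrogen. The oxygen end of the chain bonds to the methylene end, where O7-C6 forms, and the nitrogen end bonds to the substituted carbon, where N2-C8 forms. C6-C8 drops to a single bond, O7-N3 drops to a single bond, and no bond breaks outright. The product has a new ring of five atoms, with one oxygen and two nitrogens in it. C6 now bears O7, C8 now bears N2, and the charges drawn on N2 and N3 are gone. 33 reactions that we have computed ourselves make up a card (the numbers of one class's reactions, counted together) of this reaction's class: each is, as drawn, a 1,3-dipolar cycloaddition of nitrous oxide to an alkene; these reactions all pair nitrous oxide with N-allylmaleimide, or a monosubstituted or 1,1-disubstituted alkene; of each the card counts the path that bonds the substituted carbon of the alkene to the nitrogen end of the dipole. The setting: electronic energy, ωB97M-V/def2-TZVP//B3LYP-D3(BJ)/def2-SVP, the gas phase; a barrier is measured from the separated molecules. Eight of ten barriers of the card lie between 27.2 kcal/mol and 31.8 kcal/mol; the median is 28.8 kcal/mol. Estimating each member by the median of all the others gives a mean absolute error of 1.6 kcal/mol, and 73% of the members come out within two kcal/mol. Estimated from the other members alone, this reaction's barrier is 28.8 kcal/mol. Computed, this reaction's barrier comes to 27.6 kcal/mol. Held against the range that eight in ten of the card's barriers fill, this barrier lies inside it. The estimate missed by 1.2 kcal/mol, too high; that is smaller than the card's mean error of 1.6 kcal/mol. At the saddle point, O7-C6 spans 1.97 Å to 2.07 Å over the card's middle eight tenths, is estimated at 2.01 Å and calculated at 2.06 Å; N2-C8 spans 2.02 Å to 2.07 Å over the card's middle eight tenths, is estimated at 2.05 Å and calculated at 2.02 Å.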